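`[c:7]1(-c2c(cccc2)C)[c:3](n(C)c(=O)c2ccccc21)[C:5]([N:4]([CH3:1])[CH2:2]c1c(cccc1)Cl)=[O:6]`

The fused ring stays. The ortho-tolyl group stays on C7. The methyl on the ring nitrogen stays. Every bond at the start is a bond at the end, and only the amide arm turns. I draw it once: `[c:7]1(-c2c(cccc2)C)[c:3](n(C)c(=O)c2ccccc21)[C:5]([N:4]([CH3:1])[CH2:2]c1c(cccc1)Cl)=[O:6]`. The moving part is C5-N4. The motion is a turn about the carbon-nitrogen bond in a tertiary amide. C5 is bonded to O6 and to C3 of the ring. N4 carries the methyl C1 and the chlorobenzyl arm through C2. The origin of both geometries and energies is OrbMol v2 (a neural network potential). Before I open those numbers, I go back to the forecast.

The forecaster had the structures, the kind of step and a remark on the starting form, and no number. It reasoned that turning C5-N4 meant breaking the overlap between the nitrogen lone pair and the carbonyl, with N4 going pyramidal at the saddle and the bond stretching toward a plain single bond. It pictured the carbonyl on C3 wedged between the methyl-bearing ring nitrogen and C7 with its ortho-tolyl group, forced almost perpendicular to the ring, which left the ring competing little for the lone pair while its electron-poor character tightened the carbonyl's pull a little. It judged that crowding eased somewhat at the saddle and that the polar ground state gained nothing in the gas phase, and these two thoughts placed the barrier a little below that of simple dialkyl amides. It saw the two end rotamers as a swap of methyl and chlorobenzyl between the oxygen side and the ring side, with both positions fairly open. It weighed the strain relieved by sending the benzyl group to the oxygen side against the dispersion contact it gained on the ring side, let these almost cancel, and gave the end state a slight edge.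

Now the calculation, in the order I meet it. Barriers count from the starting minimum, as gas-phase electronic energy. I follow the path up and find a saddle point 19.0 kcal/mol above the start. The path was followed from one starting conformer. On the barrier the forecaster said 15.5 kcal/mol, which is 3.5 kcal/mol too low.

I turn to the geometry, one atom at a time. C5-N4 runs from 1.35 Å through 1.43 Å at the saddle to 1.35 Å. For the axis at the saddle point the guess stood at 1.44 Å, 0.01 Å too long. At the saddle point the total of the bond angles around N4 comes to about 335°; it is 360° in the first minimum and 360° in the second minimum. At the transition state C5-C3 stands at 1.52 Å; it is 1.51 Å in the first minimum and 1.51 Å in the second minimum. The tilt about C3-C5, counted from flat, reads about 65° in the transition state, against about 85° in the first minimum and about 90° in the second minimum.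

Now I track the two arms on N4. The torsion O6-C5-N4-C1 passes from about -5° in the first minimum to 44° in the transition state and to about -175° in the second minimum. In the first minimum the torsion O6-C5-N4-C2 is about 180°, at the transition state -78°, in the second minimum about 5°. At the transition state C1 and C2 straddle the carbonyl plane and lean toward O6. A turn about N4-C2 comes with the motion. The side of O6 is held by C1 in the first minimum and by C2 in the second minimum.

Last come the ends of the step. The step ends 1.9 kcal/mol below its start. That leaves a return barrier of 20.9 kcal/mol. For end minus start the forecast was -0.4 kcal/mol, 1.5 kcal/mol too high. Only one of the two ways over the top was followed. I add one note on where these numbers come from. OrbMol v2 imitates ωB97M-V/def2-TZVPD.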